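Which groups sit on the reacting atoms in `CC(C)C[C@@:9]1(C)[CH:1]=[CH:7][O:4]1>>CC(C)C/[C:9](C)=[CH:1]/[CH:7]=[O:4]`? C9 carries a methyl group and an isobutyl group, the second joined through its methylene carbon, with its branch point on the next carbon out. C9 carries no hydrogen, and its remaining two bonds run to C1 and O4. C1 and C7 each carry one hydrogen and no other group. O4 has just its two bonds, one to C9 and one to C7.

What are the two molecules? The reactant is a four-membered ring of three carbons and one oxygen, with one carbon-carbon double bond inside the ring. That double bond joins C1 and C7. C9 is the one saturated carbon of the ring, and it is drawn with a defined configuration. The product is an open chain: an aldehyde whose carbonyl carbon is joined to a carbon-carbon double bond. The methyl group and the isobutyl group stand together on the alkene carbon away from the aldehyde.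

As drawn, from left to right, this step is a four-electron ring opening of a 2H-oxete.

Which bonds change on the way from one to the other? O4-C9 breaks, and the ring opens there. C1-C9 rises to a double bond. C7-C1 drops to a single bond. O4-C7 rises to a double bond. All four of these bonds belong to the ring of the reactant, and the four reacting atoms remain linked as a chain running C9, C1, C7, O4.

What becomes of the groups? They stay where they are: the methyl and isobutyl groups remain on C9, and the hydrogens remain on C1 and C7. C9 is now an alkene carbon, and its drawn configuration is gone. C7 is the aldehyde carbon, with O4 as its carbonyl oxygen, and C1 links the two double bonds. Across the C1-C9 double bond, the product as drawn has C7 opposite the methylene carbon of the isobutyl group, with the methyl group on the side of C7.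

How far a bond has come means the share that it has made of its change in Wiberg bond order between the path's two ends; energies are electronic, at B3LYP-D3(BJ)/def2-SVP, in the gas phase, counted from the minimum at the reactant end of the path. 21.7 kcal/mol is the barrier, -27.3 kcal/mol the reaction energy. The saddle point in numbers: O4-C9 2.08 Å (bond order 0.43).

At the saddle point the breaking bond has come 56% of its way; its class, 209 steps computed alike, has a median of 48%, with eight of ten from 45% to 57%: this step lies at the upper edge of that span, within a point of its end. These steps split at their median reaction energy, -27.6 kcal/mol: the more downhill half has its saddle points at a median of 48%, the other half at 50%: 2 points apart, the more downhill half the less far along, but step by step the tie is weak (a correlation of +0.23 between reaction energy and progress; under +0.50): in this class the two halves do not part clearly; this step is of the less downhill half. Over 87 classes computed alike the classes' saddle points lie at a median of 27% in the most downhill third of the classes, by their median reaction energies (-107.9 kcal/mol to -31.5 kcal/mol), of 39% in the middle third and of 51% in the third at the uphill end (-9.5 kcal/mol to +39.7 kcal/mol); this step's class, at -27.6 kcal/mol, stands in the middle third; for related steps textbooks know this direction, the more downhill the earlier the saddle point, as the Hammond postulate. Eight of ten or more of the steps of this step's class keep within 9 points of its median; allow for as much on a next step of the class.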